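`F[C:7](=[CH2:3])[CH2:9][N:2]=[N+:8]=[N-:6]`

I start with the drawing. Fluorine sits on C7, the middle carbon of a three-carbon chain. C7 has a double bond to the methylene carbon C3 and a single bond to the methylene carbon C9. C9 carries the azide group through N2. N8 stands in the middle of that group with a formal plus charge, and N6 stands at its end with a formal minus charge.

I write the step out: `F[C:7](=[CH2:3])[CH2:9][N:2]=[N+:8]=[N-:6]>>F[C:7]([CH2:3][N:6]=[N+:8]=[N-:2])=[CH2:9]`. I compare the two sides label by label. N6-C3 forms. N2-C9 breaks. C9-C7 rises to a double bond. C7-C3 drops to a single bond.

The step drawn here, read from left to right, is a [3,3]-sigmatropic shift of an allylic azide (Winstein rearrangement). The molecules on the two sides of this step are the same, though atoms have changed places: the step is degenerate.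

I have one set of structures to work with. The saddle point and the minima on both sides were optimised at B3LYP-D3(BJ)/def2-SVP, in gas phase. Every other level is a single point on those geometries. That leaves me two open questions. How high is the saddle point above the reactant? How far does that number differ from level to level?

I fix the convention now: energies are given in electronic energy at B3LYP-D3(BJ)/def2-SVP in the gas phase and a barrier is counted from the reactant at its lowest located minimum, unless something else is named. I begin on the level of the geometry, where the calculation gives a 27.5 kcal/mol barrier in electronic energy above the reactant at its lowest located minimum at B3LYP-D3(BJ)/def2-SVP in the gas phase.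

Now I go through the single points, one name at a time. My first stop brings a 26.0 kcal/mol barrier in electronic energy above the reactant at its lowest located minimum at B3LYP/6-31G(d)//B3LYP-D3(BJ)/def2-SVP in the gas phase. I return to the geometry's basis set and remove the dispersion term from the geometry's level, and I get a 29.4 kcal/mol barrier in electronic energy above the reactant at its lowest located minimum at B3LYP/def2-SVP//B3LYP-D3(BJ)/def2-SVP in the gas phase. I put the dispersion term back and change the basis set again, which brings a 25.0 kcal/mol barrier in electronic energy above the reactant at its lowest located minimum at B3LYP-D3(BJ)/def2-TZVP//B3LYP-D3(BJ)/def2-SVP in the gas phase. I move to the next functional name and find a 27.3 kcal/mol barrier in electronic energy above the reactant at its lowest located minimum at PBE0-D3(BJ)/def2-TZVP//B3LYP-D3(BJ)/def2-SVP in the gas phase. My list ends with a 29.9 kcal/mol barrier in electronic energy above the reactant at its lowest located minimum at M06-2X/def2-TZVP//B3LYP-D3(BJ)/def2-SVP in the gas phase.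

Next I look at the two ends of the step. On the geometry's level I have a 0.0 kcal/mol reaction energy in electronic energy between the reactant and the product, each at its lowest located minimum at B3LYP-D3(BJ)/def2-SVP in the gas phase. At the end of my list I have a 0.0 kcal/mol reaction energy in electronic energy between the reactant and the product, each at its lowest located minimum at M06-2X/def2-TZVP//B3LYP-D3(BJ)/def2-SVP in the gas phase.

Now I set each barrier beside the geometry's level, in the same order. I take the first single point. In electronic energy in the gas phase, the change from B3LYP-D3(BJ)/def2-SVP to B3LYP/6-31G(d)//B3LYP-D3(BJ)/def2-SVP lowers the barrier, counted from the reactant at its lowest located minimum, by 1.5 kcal/mol. I isolate the dispersion term next. At B3LYP-D3(BJ)/def2-SVP, in electronic energy, the D3(BJ) dispersion term lowers the barrier, counted from the reactant at its lowest located minimum, by 1.9 kcal/mol. I go on to the next basis set. In electronic energy in the gas phase, the change from B3LYP-D3(BJ)/def2-SVP to B3LYP-D3(BJ)/def2-TZVP//B3LYP-D3(BJ)/def2-SVP lowers the barrier, counted from the reactant at its lowest located minimum, by 2.5 kcal/mol. Then I take the next name on my list. In electronic energy in the gas phase, the change from B3LYP-D3(BJ)/def2-SVP to PBE0-D3(BJ)/def2-TZVP//B3LYP-D3(BJ)/def2-SVP moves the barrier, counted from the reactant at its lowest located minimum, by 0.2 kcal/mol: the two values count as about the same. One level remains. In electronic energy in the gas phase, the change from B3LYP-D3(BJ)/def2-SVP to M06-2X/def2-TZVP//B3LYP-D3(BJ)/def2-SVP raises the barrier, counted from the reactant at its lowest located minimum, by 2.4 kcal/mol.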